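I begin with what the forecaster could see. It could see the structures and the bonds that change. It could see no number from the calculation. I take the same seat and read the drawing.

Here is the step: `C[C@@H:2]1[CH:7]=[C:3](Cl)[CH2:5][C:8]1=[O:4]>>C/[CH:2]=[CH:7]\[C:3](Cl)=[CH2:5].[C-:8]#[O+:4]`.

As drawn, from left to right, this step is a cheletropic loss of carbon monoxide from a cyclic ketone to a diene.

I read the left side first. The ring of the ketone has five atoms. Going round it I meet C2, C7, C3, C5 and C8. C2 carries the methyl group. C3 carries the chlorine. C5 is a methylene. C7 and C3 share the double bond of the ring. C8 is the carbonyl carbon, joined to O4, to C2 and to C5.

Now the bonds. C2-C8 breaks. C5-C8 breaks. C2-C7 rises to a double bond. C3-C5 rises to a double bond. C7-C3 drops to a single bond. C8-O4 rises to a triple bond. So C8 and O4 leave as one small molecule. The four remaining chain carbons form the diene, with the chlorine on C3 and the methyl group on C2.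

Now the forecaster's reasoning. The forecaster reasoned that both bonds to C8 would break in one kinetic step. It expected a cyclic transition state. It argued that the barrier would be that of a thermally allowed process that must still break bonds. It thought the methyl group on C2 would lower that barrier by stabilising the diene character developing there. Both breaking bonds should be stretched past a normal single bond. The forecaster reasoned that C2-C8 would be the weaker bond because C2 is the more substituted end. It expected C2-C8 to be the longer of the two. The forecaster judged that the energy balance of the step would push the transition state toward the middle of the path. It pictured a central transition state.

I leave the forecast there and go to the calculation. How high is the climb?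

What follows is electronic energy at ωB97M-V/def2-TZVP on geometries from B3LYP-D3(BJ)/def2-SVP in the gas phase wherever nothing else is named, with each barrier counted from the minimum at the reactant end of the path.

The calculation gives a barrier in electronic energy above the minimum at the reactant end of the path at ωB97M-V/def2-TZVP//B3LYP-D3(BJ)/def2-SVP in the gas phase that comes to 59.2 kcal/mol.

The blind forecast of 43.0 kcal/mol for the barrier in electronic energy above the minimum at the reactant end of the path at ωB97M-V/def2-TZVP//B3LYP-D3(BJ)/def2-SVP in the gas phase came out 16.2 kcal/mol too low.

I go on to geometry, starting with the two bonds that break. In the optimised ring I find a C2-C8 distance of 1.54 Å at the reactant end of the path and a C5-C8 distance of 1.53 Å.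

I follow the bond on the methyl side to the top of the climb. The structure there has a C2-C8 distance of 2.10 Å at the transition state.

The forecast of 2.35 Å for C2-C8 came out 0.25 Å too long.

I turn to the bond on the methylene side. Here the computed structure has a C5-C8 distance of 2.19 Å.

The forecast of 2.18 Å for C5-C8 came out 0.01 Å too short, which counts as a hit.

I set the two side by side. C2-C8 at the transition state, 2.10 Å, is shorter than C5-C8, 2.19 Å. The forecast that C2-C8 would be the longer of the two does not hold.

Next I want the electrons. By bond order is meant the Wiberg bond order in the IAO basis, by charge the IAO charge, at B3LYP-D3(BJ)/def2-SVP.

I list the three carbon-carbon bonds of the chain: C2-C7 with a bond order of 1.38 at the transition state, C3-C5 with a bond order of 1.41 and C7-C3 with a bond order of 1.41. The carbonyl bond comes next, with C8-O4 with a bond order of 2.26.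

Then the charges. The carbon that leaves has 0.39 e on C8 at the reactant end of the path and 0.20 e on C8 at the transition state. The methyl-bearing carbon has -0.15 e on C2 at the reactant end of the path and -0.09 e on C2 at the transition state. The methylene carbon has -0.31 e on C5 at the reactant end of the path and -0.30 e on C5 at the transition state.

What moves at the top? I find a single imaginary frequency of 490i cm-1. C2-C8 makes up 52% of the stretching of the two breaking bonds in the imaginary mode, and C5-C8 makes up 48% of the stretching of the two breaking bonds in the imaginary mode. The path runs in one stage.

Now I ask how far the breaking bonds have come. The computed structure has C2-C8 with a bond order of 0.40 at the transition state and C5-C8 with a bond order of 0.37. C2-C8 has made 58% of its change in bond order, and C5-C8 has made 61% of its change in bond order. On average the two breaking bonds stand at 59% of their change in bond order. C5-C8 and C2-C8 are about equally far along at the transition state.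

One question remains: where on the path does the top stand?

The blind forecast that the transition state would be central holds: the transition state is central.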